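Which bonds have to be made and which broken in this step, `CCOC(=O)[N-:3]/[N+:5](C)=[N:2]/C.C[CH:8]=[CH2:1]>>CCOC(=O)[N:3]1[N:5](C)[N:2](C)[CH2:1][C@@H:8]1C`?

The step drawn here, read from left to right, is a 1,3-dipolar cycloaddition of an azimine to an alkene. Two bonds have to be made, N2-C1 and N3-C8. None has to be broken outright: N2-N5 drops to a single bond, and C1-C8 drops to a single bond. Now take the partners in turn. The azimine is a chain of three nitrogens. N3 at one end carries the formal negative charge and an ethoxycarbonyl group; N5 in the middle carries the formal positive charge and a methyl group; N2 at the other end is joined to N5 by the double bond and carries a second methyl group. The alkene is propene, `[CH2:1]=[CH:8]C`: C1 is its methylene end, and C8 carries one hydrogen and a methyl group. The product, `CCOC(=O)[N:3]1[C@@H:8](C)[CH2:1][N:2](C)[N:5]1C`, is a saturated five-membered ring of N3, N5, N2, C1 and C8, with no formal charge on any atom. C8 is a stereocentre in it, drawn with one defined configuration.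

The geometries are those optimised in the gas phase, and a solvent model enters by single-point energies on them; the zero of every barrier is the separated molecules; all barriers rest on electronic energies from B3LYP-D3(BJ)/def2-SVP. This step has a barrier of 5.3 kcal/mol in the gas phase and one of 8.3 kcal/mol in a conductor-like polarizable continuum model of acetonitrile, and the shift is +3.0 kcal/mol. Looking at all 203 counted steps of this class, the median shift of the barrier is +4.1 kcal/mol; eight of ten lie between +1.7 kcal/mol and +6.3 kcal/mol; this step belongs to those counted and lies within that span. Where a further step of this class comes in, its barrier in the gas phase plus 4.1 kcal/mol stands for the one in the conductor-like model of acetonitrile, plus or minus 2.4 kcal/mol, the span's greatest distance from the median; the margin is on the shift alone, not on how true the continuum model is; at 2.4 kcal/mol the margin is over half of the median's 4.1 kcal/mol: the rule says which way the barrier shifts rather than how far. Carried out on this step, the rule gives 5.3 kcal/mol plus 4.1 kcal/mol, that is 9.4 kcal/mol, beside 8.3 kcal/mol computed in the conductor-like model of acetonitrile; the two lie 1.1 kcal/mol apart, inside the margin; with nothing added the gap would be 3.0 kcal/mol.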